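On seeing the structures, the forecaster thought of a hydrogen shift across a diene. The starting material is `C=C(/C=C\C)c1cccc(OC)c1`, and with the reacting atoms labelled it reads `COc1cccc([C:3](=[CH2:5])/[CH:6]=[CH:2]\[CH3:4])c1`. The methyl carbon C4 carries H4 and is joined to C2. From there the chain runs through C6 to C3, which bears the methoxy-substituted phenyl ring and the terminal methylene C5. In the product, `COc1cccc(/[C:3]([CH3:5])=[CH:6]/[CH:2]=[CH2:4])c1`, the former H4 sits on C5. Going by the drawn structures, H4-C4 breaks and H4-C5 forms. C4-C2 rises to a double bond and C6-C3 rises to a double bond. C2-C6 drops to a single bond and C3-C5 drops to a single bond.

The forecaster pictured the hydrogen handed over inside a closed loop made of the five carbons and H4, and it expected no intermediate on the way. The forecaster reasoned that the aryl ring hangs on a carbon that never touches the moving hydrogen, so its influence on the barrier should be small. It thought that the ring would still give the delocalised transition state some help. The barrier was therefore expected to come out slightly under that of the plain diene without substituents.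

For the geometry, the forecaster argued that the hydrogen travels between two end carbons of much the same kind, so both of its bonds to carbon should be stretched to almost equal lengths. The forecaster assumed a product somewhat more stable than the reactant, and it reasoned that this would leave the breaking bond marginally shorter than the forming one. The transition state as a whole was expected to be central.

Now to the optimised saddle point, starting with the bond that is being made. The new bond to the methylene carbon appears as H4-C5 at 1.43 Å at the transition state, against H4-C5 at 1.10 Å at the product end of the path. On that distance, the blind forecast of 1.45 Å for H4-C5 at the transition state came out 0.02 Å too long, which counts as a hit. The old bond to the methyl carbon starts as H4-C4 at 1.10 Å at the reactant end of the path and is found as H4-C4 at 1.43 Å at the transition state. The forecast of 1.42 Å for H4-C4 came out 0.01 Å too short, which counts as a hit. The motion across the saddle point is marked by a single imaginary frequency of 1615i cm-1.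

How far have the bonds themselves changed at this point? A word on terms: by bond order is meant the Wiberg bond order in the IAO basis, by charge the IAO charge, at B3LYP-D3(BJ)/def2-SVP. The hydrogen is tied to its two carbons with a bond order of 0.47 for H4-C5 at the transition state and a bond order of 0.46 for H4-C4. Along the carbon chain the calculation finds a bond order of 1.37 for C4-C2, a bond order of 1.49 for C2-C6 and a bond order of 1.38 for C6-C3. The methylene end closes the list with a bond order of 1.35 for C3-C5. Counted as progress, on average the two forming and breaking bonds stand at 50% of their change in bond order. As to where the saddle point lies between the two ends, the blind forecast that the transition state would be central holds: this is a central transition state.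

The charge on the travelling hydrogen can be followed as well. It carries 0.14 e on H4 at the reactant end of the path and 0.15 e on H4 at the transition state.

What remains is the height of the climb. For everything that follows, energies are given in electronic energy at ωB97M-V/def2-TZVP//B3LYP-D3(BJ)/def2-SVP in the gas phase, unless something else is named, and a barrier is counted from the minimum at the reactant end of the path. The two ends of the path are separated by a reaction energy of 0.7 kcal/mol in electronic energy between the minima at the two ends of the path at ωB97M-V/def2-TZVP//B3LYP-D3(BJ)/def2-SVP in the gas phase. Getting the hydrogen across costs a barrier of 36.8 kcal/mol in electronic energy above the minimum at the reactant end of the path at ωB97M-V/def2-TZVP//B3LYP-D3(BJ)/def2-SVP in the gas phase. Set against this figure, the blind forecast of 34.0 kcal/mol for the barrier in electronic energy above the minimum at the reactant end of the path at ωB97M-V/def2-TZVP//B3LYP-D3(BJ)/def2-SVP in the gas phase came out 2.8 kcal/mol too low.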